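Groups at the reacting atoms, as drawn: in the diene `Br[C:3]([CH:4]=[CH2:9])=[CH2:2]` a bromine sits on C3, right beside the methylene end C2, and the other methylene end, C9, is bonded to C4, which carries one hydrogen. In the aldehyde `c1csc([CH:7]=[O:5])c1` the carbonyl carbon C7 carries one hydrogen and a thiophene ring, joined through the ring carbon beside sulfur. The product side is one molecule, `Br[C:3]1=[CH:4][CH2:9][O:5][C@@H:7](c2cccs2)[CH2:2]1`, with a six-membered ring made of C2, C3, C4, C9, O5 and C7, and O5 is the one heteroatom in that ring.

The step drawn here, read from left to right, is a hetero-Diels-Alder reaction of a diene with a heterodienophile.

Two bonds form: C2-C7 and C9-O5. C2-C3 drops to a single bond, C4-C9 drops to a single bond, and C7-O5 drops to a single bond. C3-C4 rises to a double bond, the one double bond of the new ring, and C3 on that double bond carries the bromine. C2 is now a ring methylene between C3 and C7, and C9 is a ring methylene between C4 and O5. Note for later: C7 is a stereocentre in the product, bearing O5, C2, a hydrogen and the thiophene ring, and it is drawn with one configuration.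

The geometries come from B3LYP-D3(BJ)/def2-SVP and stay the same at both levels; electronic energies in the gas phase are used throughout; each reaction energy is taken between the separate, relaxed molecules of the two sides. The reaction energy of this step is -16.0 kcal/mol at B3LYP/def2-SVP, -22.2 kcal/mol at B3LYP-D3(BJ)/def2-SVP: the reaction energy shifts by -6.2 kcal/mol. Within the class, over 648 counted steps, the same change of level shifts the reaction energy by -6.7 kcal/mol in the median, by -8.3 kcal/mol to -5.1 kcal/mol in eight of ten; this step is among those counted and lies inside that span. For a further step in this class, the reaction energy at B3LYP-D3(BJ)/def2-SVP is estimated as the one at B3LYP/def2-SVP less 6.7 kcal/mol, usually to within 1.6 kcal/mol (how far that span reaches from its median); the margin tells how well the one level can stand in for the other in this class, not how accurate either is. On this step: -16.0 kcal/mol less 6.7 kcal/mol gives -22.7 kcal/mol, where B3LYP-D3(BJ)/def2-SVP gives -22.2 kcal/mol; the difference, 0.5 kcal/mol, is inside the margin.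

How often such an estimate holds was counted on some computed cases of the class; for further cases it may hold less often.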